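Partners first. The nitrone `C/[N+:6]([O-:1])=[CH:8]/C#N`: N6 carries a methyl group and O1, and its neighbour C8 carries the cyano group and one hydrogen. N6 has the formal plus charge, O1 the formal minus charge. The imine `C/[N:7]=[CH:3]/CC(F)(F)F`: N7 carries a methyl group, and C3, at the other end of the double bond, carries one hydrogen and a methylene group that bears the trifluoromethyl group. The product as drawn is `C[N:6]1[O:1][C@H:3](CC(F)(F)F)[N:7](C)[C@@H:8]1C#N`. Reading across, C8 bonds to N7 and O1 bonds to C3, so two bonds form and a five-membered ring closes through N6, O1, C3, N7 and C8. C8-N6 drops to a single bond, and so does N7-C3.

The step drawn here, read from left to right, is a 1,3-dipolar cycloaddition of a nitrone to an imine.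

At the saddle point the reacting atoms form a ring of five atoms. This saddle point is endo: the methyl group on N7 points to the side of N6, the dipole's middle atom. The saddle point and the minima on both sides were optimised at B3LYP-D3(BJ)/def2-SVP in the gas phase, and every other level below is a single point on those structures.

Open questions for later me: how high is the barrier, what is the reaction energy, and how far does each number differ from level to level?

Energies are given in electronic energy at B3LYP-D3(BJ)/def2-SVP in the gas phase and a barrier is counted from the separated molecules, unless something else is named. The geometry's own level gives a barrier of 10.2 kcal/mol at B3LYP-D3(BJ)/def2-SVP in the gas phase, in electronic energy, above the separated molecules. For the ring product it gives a -18.9 kcal/mol reaction energy at B3LYP-D3(BJ)/def2-SVP in the gas phase, in electronic energy, between the separate, relaxed molecules of the two sides.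

The next level swaps only the basis set. The step now has a barrier of 10.4 kcal/mol at B3LYP-D3(BJ)/6-31G(d)//B3LYP-D3(BJ)/def2-SVP in the gas phase, in electronic energy, above the separated molecules. The product side comes with a -19.2 kcal/mol reaction energy at B3LYP-D3(BJ)/6-31G(d)//B3LYP-D3(BJ)/def2-SVP in the gas phase, in electronic energy, between the separate, relaxed molecules of the two sides. From B3LYP-D3(BJ)/def2-SVP to B3LYP-D3(BJ)/6-31G(d)//B3LYP-D3(BJ)/def2-SVP the barrier, counted from the separated molecules, moves by 0.2 kcal/mol: the two values count as about the same; both barriers are in electronic energy in the gas phase.

Now a new functional and a new basis set at once. What does the step cost there? On the same geometries the step has a barrier of 13.2 kcal/mol at ωB97M-V/def2-TZVP//B3LYP-D3(BJ)/def2-SVP in the gas phase, in electronic energy, above the separated molecules. On the product side stands a -23.7 kcal/mol reaction energy at ωB97M-V/def2-TZVP//B3LYP-D3(BJ)/def2-SVP in the gas phase, in electronic energy, between the separate, relaxed molecules of the two sides. From B3LYP-D3(BJ)/def2-SVP to ωB97M-V/def2-TZVP//B3LYP-D3(BJ)/def2-SVP the barrier, counted from the separated molecules, rises by 3.0 kcal/mol; both barriers are in electronic energy in the gas phase.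

One more functional with its own basis set remains. Here the step has a barrier of 14.3 kcal/mol at ωB97X-D/6-311+G(d,p)//B3LYP-D3(BJ)/def2-SVP in the gas phase, in electronic energy, above the separated molecules. The product side shows a -20.7 kcal/mol reaction energy at ωB97X-D/6-311+G(d,p)//B3LYP-D3(BJ)/def2-SVP in the gas phase, in electronic energy, between the separate, relaxed molecules of the two sides. From B3LYP-D3(BJ)/def2-SVP to ωB97X-D/6-311+G(d,p)//B3LYP-D3(BJ)/def2-SVP the barrier, counted from the separated molecules, rises by 4.1 kcal/mol; both barriers are in electronic energy in the gas phase.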